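Let us start at the reactant end, with both molecules still as drawn. On the left of the board we have `C/[N+:7]([CH2-:5])=[CH:3]\C#N`. N7 carries the positive charge and a methyl group, C5 is the methylene end with the negative charge, and C3 is the carbon that bears the cyano group. On the right we have `C1CC1[CH:2]=[CH2:1]`. C1 is the terminal methylene of the alkene, and C2 is the alkene carbon that holds the cyclopropyl ring.

The product is `C[N:7]1[CH2:5][CH2:1][C@H:2](C2CC2)[C@@H:3]1C#N`. We read it off slowly. It holds a ring of five atoms, made of one nitrogen and four carbons, with the cyano group and the cyclopropyl group on neighbouring carbons. Two bonds form: C3-C2 is a new bond, and C5-C1 is a new bond. C2-C1 drops to a single bond, and so does N7-C3. The transition state that we follow has the endo shape.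

What do we want to know as we walk along? Where do the four carbons stand at the start of the stretch in which the bonds change? Where on that stretch does the transition state lie? At what point has each new bond gone halfway? And how high is the climb?

Two conventions go up in the corner of the board, and then we leave them alone. For everything that follows, energies are given in electronic energy at B3LYP-D3(BJ)/def2-SVP in the gas phase, unless something else is named, and a barrier is counted from the complex of the two partners. And by bond order is meant the Wiberg bond order in the IAO basis.

Now we look at the two gaps, from C3 across to C2 and from C5 across to C1, near the beginning of the stretch. In the calculation, at 2% of the stretch of the path in which the bonds change the electronic energy at B3LYP-D3(BJ)/def2-SVP in the gas phase is 3.0 kcal/mol above the complex of the two partners, with C3-C2 at 2.94 Å (bond order 0.05), C5-C1 at 2.82 Å (0.06).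

Next on our list is the position of the top. The computed path says that the transition state lies at 41% of the stretch of the path in which the bonds change. Taking the bond changes as our ruler, judged by how far the bond changes have come, the transition state is early.

We move on past the top and look at the same two gaps again, with both the distances and the bond orders in view. Here at 51% of the stretch of the path in which the bonds change the electronic energy at B3LYP-D3(BJ)/def2-SVP in the gas phase is 6.1 kcal/mol above the complex of the two partners, with C3-C2 at 2.42 Å (bond order 0.36), C5-C1 at 2.12 Å (0.51).

Then comes the halfway mark of each new bond, taken one bond at a time. For the methylene ends, C5-C1 is half changed at 51% of the stretch of the path in which the bonds change. For the substituted ends, C3-C2 is half changed at 60% of that stretch. As for the overall form of the profile, the path has a single stage.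

That leaves the height of the climb, which we write down at two levels, side by side. The path we have just walked has a barrier in electronic energy above the complex of the two partners at B3LYP-D3(BJ)/def2-SVP in the gas phase that comes to 7.7 kcal/mol. On the same geometries, the second level yields a barrier in electronic energy above the complex of the two partners at ωB97M-V/def2-TZVP//B3LYP-D3(BJ)/def2-SVP in the gas phase that comes to 9.9 kcal/mol.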